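`CCC(=O)[C:2]#[N+:4][S-:7].O=S(=O)(c1ccc(Cl)cc1)[C:8]#[N:5]`

Notes to self: two bonds to make, C2-N5 and S7-C8, in `CCC(=O)[C:2]#[N+:4][S-:7].O=S(=O)(c1ccc(Cl)cc1)[C:8]#[N:5]>>CCC(=O)[c:2]1[n:4][s:7][c:8](S(=O)(=O)c2ccc(Cl)cc2)[n:5]1`.

The step drawn here, read from left to right, is a 1,3-dipolar cycloaddition of a nitrile sulfide to a cyano group.

Left side, one molecule at a time. The nitrile sulfide `CCC(=O)[C:2]#[N+:4][S-:7]` has a chain of three labelled atoms, C2, N4 and S7: C2 is triple-bonded to N4, and N4 is singly bonded to S7. N4 carries the formal positive charge, S7 the formal negative one. C2 is also bonded to a carbonyl carbon that bears an ethyl group. The partner `[N:5]#[C:8]S(=O)(=O)c1ccc(Cl)cc1` has a cyano group attached through C8 to a sulfonyl sulfur, and that sulfur also carries a para-chlorophenyl ring. N5 is the end of the cyano group, bonded to C8 alone.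

Right side: `CCC(=O)[c:2]1[n:4][s:7][c:8](S(=O)(=O)c2ccc(Cl)cc2)[n:5]1` is one neutral molecule, a thiadiazole, with a five-membered ring made of C2, N4, S7, C8 and N5. The new bond C2-N5 joins the carbon of the nitrile sulfide to the cyano nitrogen. The new bond S7-C8 joins the sulfur of the nitrile sulfide to the cyano carbon. No bond is gone outright on the product side. C2-N4 and N5-C8, each drawn triple on the left, are ring bonds on the right.

The two levels differ in how the energy is computed, not in the structures: the geometries are those of B3LYP-D3(BJ)/def2-SVP; each reaction energy is taken between the separate, relaxed molecules of the two sides; all energies are electronic energies in the gas phase.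

The reaction energy of this step is -61.8 kcal/mol at B3LYP-D3(BJ)/def2-SVP, -67.8 kcal/mol at ωB97M-V/def2-TZVP, a shift of -6.0 kcal/mol.

Within the class, over 68 counted steps, the shift has its median at -6.1 kcal/mol; -7.8 kcal/mol to -3.8 kcal/mol holds eight of ten; this step, one of those counted, lies inside that span.

Given a further step of the class, the class's rule gives that step's reaction energy at ωB97M-V/def2-TZVP as the one at B3LYP-D3(BJ)/def2-SVP less 6.1 kcal/mol, usually to within 2.3 kcal/mol, that span's farthest reach from its median; the margin tells how well the one level can stand in for the other in this class, not how accurate either is.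

This step by the rule: -61.8 kcal/mol less 6.1 kcal/mol comes to -67.9 kcal/mol, where ωB97M-V/def2-TZVP gives -67.8 kcal/mol; the difference, 0.1 kcal/mol, is inside the margin; the rule aside, 6.0 kcal/mol separates the value at B3LYP-D3(BJ)/def2-SVP from the value at ωB97M-V/def2-TZVP.

How often such an estimate holds was counted on some computed cases of the class; for further cases it may hold less often.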